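In `CC(=O)OCc1ccc(-[n:8]2[n:6][n:1][c:5](C)[n:4]2)cc1`, the reacting ring carries two groups: an aryl group on N8 and a methyl group on C5. The aryl group is a benzene ring with a second substituent para to N8. This substituent is an acetoxymethyl group, whose methylene carbon is attached to the benzene ring and to the single-bonded oxygen of an acetate ester. The heterocycle of this molecule is a tetrazole. Its ring is five-membered, with four nitrogen atoms and one carbon atom. Going round the ring from the atom that bears the aryl group, the order of atoms is N8, N6, N1, C5 and N4, and N4 closes the ring back onto N8. N8 therefore has N6 and N4 as its ring neighbours, and C5 has N1 and N4. N6, N1 and N4 carry no substituent.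

The whole change is written `CC(=O)OCc1ccc(-[n:8]2[n:6][n:1][c:5](C)[n:4]2)cc1>>CC(=O)OCc1ccc([N-:8][N+:4]#[C:5]C)cc1.[N:6]#[N:1]`. Two ring bonds break, C5-N1 and N8-N6, and no new bond forms between separate atoms. The ring opens at these two places and falls into two pieces. N6 and N1 leave as dinitrogen, `[N:6]#[N:1]`, with N6-N1 drawn as a triple bond. The other three ring atoms remain in one open chain, running from N8 through N4 to C5, in the nitrile imine `CC(=O)OCc1ccc([N-:8][N+:4]#[C:5]C)cc1`. In this product, C5-N4 is drawn as a triple bond, N4 bears a formal positive charge and N8 bears a formal negative charge. The aryl group remains on N8, at one end of the chain, and the methyl group remains on C5, at the other end. The acetoxymethyl group remains para to N8 on the benzene ring, and its ester group is drawn the same on both sides of the arrow.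

This reaction's class has a card, which rests on 39 reactions of our own computing; each is, as drawn, a loss of dinitrogen from a 2,5-disubstituted tetrazole to a nitrile imine, and has a path that joins its two ends; all of them have an acceptor group, an alkyl group or a substituted alkyl group as their varied group; of this reaction the same holds, and the card was counted without it. A barrier counts from the minimum at the reactant end of the path; all energies are electronic, at ωB97M-V/def2-TZVP//B3LYP-D3(BJ)/def2-SVP in the gas phase. From 45.7 kcal/mol to 52.9 kcal/mol run the middle eight tenths of the card's barriers; their median, 51.5 kcal/mol, is what the card estimates for this reaction. With each member left out in turn, the median of the others misses its barrier by 2.3 kcal/mol on the mean and comes within two kcal/mol for 79% of them. This reaction's calculated barrier is 46.5 kcal/mol. Against the card's middle eight tenths this barrier lies inside the span. The estimate is 5.0 kcal/mol too high; this miss is larger than the card's mean error, 2.3 kcal/mol. At the saddle point, C5-N1 measures 1.78 Å to 1.83 Å in eight of ten of the card's reactions; the estimate, their median, is 1.81 Å, the calculated length 1.78 Å, 0.03 Å apart; N8-N6 measures 2.13 Å to 2.26 Å in eight of ten of the card's reactions; the estimate, their median, is 2.16 Å, the calculated length 2.19 Å, 0.03 Å apart. As judged by how far its bonds have changed, the saddle point is late.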